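Step to keep in my notes: `C[C:10]([CH3:3])=[CH:5][CH-:4][N+:9]#[C:7]CC#N>>C[C:10](=[CH2:3])/[CH:5]=[CH:4]\[N:9]=[CH:7]\CC#N`. On the left, C7 carries a cyanomethyl group and is triply bonded to N9, while C3 is a methyl carbon on C10, and C10 carries a second methyl group as well.

The step drawn here, read from left to right, is a [1,6] shift of hydrogen from a methyl group, cis to the dipole on the far carbon of the vinyl group, to the nitrile carbon of a C-vinyl nitrile ylide, giving a 2-azatriene.

The reactant is the ylide itself: N9 bears the formal positive charge, C4 bears the formal negative charge, and C4 holds one hydrogen and links N9 to C5. C5 also holds one hydrogen and is double-bonded to C10. The product is a neutral open chain, with no formal charges anywhere, and this chain runs from C3 through C10, C5, C4 and N9 to C7. H3-C7 forms, and C7 now holds the former H3 beside its cyanomethyl group. H3-C3 breaks: H3 passes from C3 to C7, leaving C3 a methylene end. C3-C10 rises to a double bond. C10-C5 drops to a single bond. C5-C4 rises to a double bond. N9 and C7 are doubly bonded on the product side.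

Reaction energies are differences between the reactant and the product, each at its lowest located minimum; both levels are run on one set of geometries, from B3LYP-D3(BJ)/def2-SVP; electronic energies in the gas phase are used throughout. The reaction energy of this step is -21.4 kcal/mol at B3LYP-D3(BJ)/def2-SVP, -24.1 kcal/mol at ωB97M-V/def2-TZVP: the reaction energy shifts by -2.7 kcal/mol. Over 166 counted steps of this class, shifts run from -5.5 kcal/mol to -2.6 kcal/mol in eight cases of ten, with a median of -4.0 kcal/mol; among those counted, this step lies inside that span. On a further step of the class, its reaction energy at B3LYP-D3(BJ)/def2-SVP less 4.0 kcal/mol stands for the one at ωB97M-V/def2-TZVP, give or take 1.5 kcal/mol, that span's farthest reach from its median; it is the shift's spread that the margin measures: how near either level comes to the true value is another matter. On this step: -21.4 kcal/mol less 4.0 kcal/mol gives -25.4 kcal/mol; the calculation at ωB97M-V/def2-TZVP has -24.1 kcal/mol; the two values lie 1.3 kcal/mol apart, inside the margin; the rule aside, 2.7 kcal/mol separates the value at B3LYP-D3(BJ)/def2-SVP from the value at ωB97M-V/def2-TZVP.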